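`CC(=O)/[CH:8]=[S+:1]/[O-:6].COC(=O)[C:3]#[C:5]C(F)(F)F`

Two bonds have to form, C8-C3 and O6-C5, in `CC(=O)/[CH:8]=[S+:1]/[O-:6].COC(=O)[C:3]#[C:5]C(F)(F)F>>COC(=O)[C:3]1=[C:5](C(F)(F)F)[O:6][S:1][C@H:8]1C(C)=O`, and none breaks. On the left, C8 is double-bonded to S1 and carries the acetyl group, S1 bears a positive formal charge, and O6 bears a negative one. The other partner has a triple bond between C3, which carries the ester group, and C5, which carries the trifluoromethyl group. On the right, C8-S1 drops to a single bond, C3-C5 is drawn double, and both formal charges are gone. The product holds a five-membered ring: C3, C5, O6, S1 and C8 in turn. As drawn, from left to right, this step is a 1,3-dipolar cycloaddition of a sulfine (a thiocarbonyl oxide) to an alkyne. This sulfine has two forms, and this step starts from the one with the larger group on carbon across from the oxygen; its barrier and reaction energy count from that form alone.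

How high is the saddle point between these two ends? Which number does that height become when the kind of energy is exchanged, and which when the count starts elsewhere? Unless something else is named, barriers are counted from the separated molecules and given in electronic energy, in the gas phase, at ωB97M-V/def2-TZVP//B3LYP-D3(BJ)/def2-SVP. On that footing, the step has a barrier that comes to 15.3 kcal/mol above the separated molecules, in electronic energy at ωB97M-V/def2-TZVP//B3LYP-D3(BJ)/def2-SVP in the gas phase.

The ladder of energies starts from this bare electronic value. Its next rung, with the vibrational zero point included, is a barrier that comes to 16.1 kcal/mol above the separated molecules, in electronic energy with zero-point energy at ωB97M-V/def2-TZVP//B3LYP-D3(BJ)/def2-SVP in the gas phase. The rung above it is a barrier that comes to 15.7 kcal/mol above the separated molecules, in enthalpy at ωB97M-V/def2-TZVP//B3LYP-D3(BJ)/def2-SVP in the gas phase. Free energy then gives a barrier that comes to 30.8 kcal/mol above the separated molecules, in free energy (harmonic, 1 atm) at ωB97M-V/def2-TZVP//B3LYP-D3(BJ)/def2-SVP in the gas phase. Seen as a shift, going from electronic energy to free energy (harmonic, 1 atm) at B3LYP-D3(BJ)/def2-SVP in the gas phase raises the barrier, counted from the separated molecules, by 15.5 kcal/mol. A separate treatment of the low modes gives a barrier that comes to 31.2 kcal/mol above the separated molecules, in free energy (low modes after Grimme, 1 atm) at ωB97M-V/def2-TZVP//B3LYP-D3(BJ)/def2-SVP in the gas phase. The standard state of a free energy in a liquid medium is the reference to which every species is referred, a fixed molar concentration in place of a fixed gas pressure. Referred to that concentration, the harmonic treatment gives a barrier that comes to 28.9 kcal/mol above the separated molecules, in free energy (harmonic, 1 M) at ωB97M-V/def2-TZVP//B3LYP-D3(BJ)/def2-SVP in the gas phase. Its low-mode counterpart is a barrier that comes to 29.3 kcal/mol above the separated molecules, in free energy (low modes after Grimme, 1 M) at ωB97M-V/def2-TZVP//B3LYP-D3(BJ)/def2-SVP in the gas phase.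

Each of these values starts from the separated molecules. The two partners also form a complex, the minimum at the reactant end of the path, and this minimum offers a second starting point. Counted from there, the calculation gives a barrier that comes to 22.9 kcal/mol above the complex of the two partners, in electronic energy at ωB97M-V/def2-TZVP//B3LYP-D3(BJ)/def2-SVP in the gas phase. The corresponding low-mode free energy is a barrier that comes to 24.2 kcal/mol above the complex of the two partners, in free energy (low modes after Grimme, 1 atm) at ωB97M-V/def2-TZVP//B3LYP-D3(BJ)/def2-SVP in the gas phase.

Where does the step lead? The path has a reaction energy of -52.1 kcal/mol between the minima at the two ends of the path, in electronic energy at ωB97M-V/def2-TZVP//B3LYP-D3(BJ)/def2-SVP in the gas phase. The geometry method has a reaction energy of -59.8 kcal/mol between the minima at the two ends of the path, in electronic energy at B3LYP-D3(BJ)/def2-SVP in the gas phase.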